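In `CS/[CH:3]=[CH:9]/[CH:7]=[CH2:4].c1cc(C[CH:1]=[O:8])co1>>CS[C@H:3]1[CH:9]=[CH:7][CH2:4][O:8][C@H:1]1Cc1ccoc1`, a methylthio group sits on C3, one end of the conjugated chain, while the other end, C4, is a bare methylene carbon. C9 and C7 lie between them and carry only hydrogen. On the other partner, C1 is the aldehyde carbon, double-bonded to O8, and a methylene link joins C1 to a furan ring. From the drawn product, C3-C1 forms and C4-O8 forms. C1-O8 drops to a single bond, C3-C9 drops to a single bond, C7-C4 drops to a single bond, and C9-C7 rises to a double bond. C3, C9, C7, C4, O8 and C1 make up the new six-membered ring. The step drawn here, read from left to right, is a hetero-Diels-Alder reaction of a diene with a heterodienophile.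

How high is the barrier of this step, and does one saddle point carry one number or several? Which kind of energy is being quoted, and from which zero? Unless something else is named, barriers are counted from the separated molecules and given in electronic energy, in the gas phase, at ωB97M-V/def2-TZVP//B3LYP-D3(BJ)/def2-SVP. On this convention the calculation finds a 25.3 kcal/mol barrier in electronic energy above the separated molecules at ωB97M-V/def2-TZVP//B3LYP-D3(BJ)/def2-SVP in the gas phase.

What happens as the kind of energy changes while the saddle point stays the same? With zero-point energy included, the step has a 27.8 kcal/mol barrier in electronic energy with zero-point energy above the separated molecules at ωB97M-V/def2-TZVP//B3LYP-D3(BJ)/def2-SVP in the gas phase. Passing to enthalpy, the step carries a 26.6 kcal/mol barrier in enthalpy above the separated molecules at ωB97M-V/def2-TZVP//B3LYP-D3(BJ)/def2-SVP in the gas phase. The next kind is free energy, where the step shows a 42.6 kcal/mol barrier in free energy (harmonic, 1 atm) above the separated molecules at ωB97M-V/def2-TZVP//B3LYP-D3(BJ)/def2-SVP in the gas phase. With the low modes treated after Grimme, the step has a 42.9 kcal/mol barrier in free energy (low modes after Grimme, 1 atm) above the separated molecules at ωB97M-V/def2-TZVP//B3LYP-D3(BJ)/def2-SVP in the gas phase. The standard state names the reference concentration of each species in a free energy, and for dissolved molecules that reference is a fixed molarity in place of a fixed pressure. On that reference the harmonic treatment yields a 40.7 kcal/mol barrier in free energy (harmonic, 1 M) above the separated molecules at ωB97M-V/def2-TZVP//B3LYP-D3(BJ)/def2-SVP in the gas phase. The Grimme treatment of the low modes on the same reference yields a 41.0 kcal/mol barrier in free energy (low modes after Grimme, 1 M) above the separated molecules at ωB97M-V/def2-TZVP//B3LYP-D3(BJ)/def2-SVP in the gas phase.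

From where is the climb counted? The two partners also form a complex, and this minimum at the reactant end of the path offers a second zero. Counted from it, the saddle point has a 30.3 kcal/mol barrier in electronic energy above the complex of the two partners at ωB97M-V/def2-TZVP//B3LYP-D3(BJ)/def2-SVP in the gas phase. The same zero in free energy gives a 34.8 kcal/mol barrier in free energy (harmonic, 1 atm) above the complex of the two partners at ωB97M-V/def2-TZVP//B3LYP-D3(BJ)/def2-SVP in the gas phase. Counted from the complex of the two partners the barrier in electronic energy at B3LYP-D3(BJ)/def2-SVP in the gas phase is 7.5 kcal/mol higher than counted from the separated molecules. The depth of the complex is no sharp number here: in a double-zeta basis close partners borrow each other's basis functions, and that lowers both the complex and the transition state by a few kcal/mol against the separated molecules.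

Where does the step lead? The step has a reaction energy that comes to -16.4 kcal/mol in electronic energy between the minima at the two ends of the path at ωB97M-V/def2-TZVP//B3LYP-D3(BJ)/def2-SVP in the gas phase. The same two minima show a reaction energy that comes to -13.4 kcal/mol in electronic energy between the minima at the two ends of the path at B3LYP-D3(BJ)/def2-SVP in the gas phase.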